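The bonds to be made and broken stand in the reaction `C[S@@:2]([CH2:7][CH3:4])=[N:8]S(=O)(=O)c1cccc(F)c1>>[CH2:4]=[CH2:7].C[S:2][NH:8]S(=O)(=O)c1cccc(F)c1`: H4-N8 forms, H4-C4 breaks and C7-S2 breaks. The step drawn here, read from left to right, is a syn elimination of a sulfilimine over five centres, the nitrogen taking the beta hydrogen, giving an alkene and a sulfenamide. The reactant, `[CH3:4][CH2:7][S@:2](C)=[N:8]S(=O)(=O)c1cccc(F)c1`, has a sulfur atom, S2, with three partners: a methyl group, an ethyl group attached through C7, and N8, to which it is drawn with a double bond. S2 is a stereocentre, with its configuration given in the drawing. N8 carries one further substituent, a sulfonyl group, whose sulfur bears two oxygens and a phenyl ring with a fluorine meta to the sulfonyl group. Within the ethyl group, C7 is a methylene carbon bonded to S2 and C4, and C4 is the methyl end, beta to S2, holding H4 and two further hydrogens. C4-C7 rises to a double bond in ethene, `[CH2:4]=[CH2:7]`, which has two hydrogens on each carbon. The other product, `C[S:2][NH:8]S(=O)(=O)c1cccc(F)c1`, is the sulfenamide. Its sulfur S2 has two partners, the methyl group and N8, and is no stereocentre; the sulfur-nitrogen bond is drawn single. N8 here has three partners: S2, H4 and the sulfonyl group. Every species is drawn without formal charges. Each barrier stands above the reactant at its lowest located minimum; nothing was optimised in a solvent model: the gas-phase geometries are kept, and the energy in such a model is computed on them as they are; all barriers rest on electronic energies from B3LYP-D3(BJ)/def2-SVP. The barrier of this step is 23.1 kcal/mol in the gas phase, 25.8 kcal/mol in a conductor-like polarizable continuum model of toluene: a change of +2.7 kcal/mol. In the class as counted, 75 steps, this change of medium moves the barrier by +1.7 kcal/mol in the median; +0.7 kcal/mol to +2.5 kcal/mol covers eight of ten steps; this step belongs to those counted and lies above that span. With a further step of the class in view, add 1.7 kcal/mol to its barrier in the gas phase to estimate the one in the conductor-like model of toluene, the margin being 1.0 kcal/mol (so far does the span reach from its median); such a margin leaves the continuum model's own error aside; the margin of this class is larger than half of its median shift (1.0 kcal/mol against 1.7 kcal/mol): in eight of ten counted steps the barrier shifts the same way, by +0.7 kcal/mol at one end and +2.5 kcal/mol at the other. Taking this step as the case, 23.1 kcal/mol plus 1.7 kcal/mol is 24.8 kcal/mol, beside 25.8 kcal/mol computed in the conductor-like model of toluene, a distance of 1.0 kcal/mol, inside the margin; with nothing added the gap would be 2.7 kcal/mol; a step past the span's end nearer the median may still be inside the margin, which goes by the longer side. With the geometries unchanged, a better level, ωB97M-V/def2-TZVP, gives this step a gas-phase barrier of 35.6 kcal/mol.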